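Which bonds have to be made and broken on the way across `C/[N:3]=[C:5](\C)[CH-:7][N+:1]#[C:8]c1ccccc1>>C[n:3]1[c:5](C)[cH:7][n:1][c:8]1-c1ccccc1`, and how does the barrier of this step depend on the calculation?

As drawn, from left to right, this step is a ring closure of a C-imidoyl nitrile ylide to an imidazole.

One new bond has to be made, C8-N3, and none has to be broken outright; three others change their order. C5-N3, a double bond on the left, drops to a single bond. C7-C5, a single bond on the left, rises to a double bond. C8-N1, a triple bond on the left, ends as a double bond.

Now walk along the reactant, which is an open chain of five atoms carrying three groups. N3 carries a methyl group and is double-bonded to C5. C5 carries a second methyl group and is joined to C7. C7 bears one hydrogen and the formal negative charge. N1 bears the formal positive charge and is joined to C7 on one side and to C8 on the other. C8 stands at the end of the chain and carries a phenyl group. The two ends of this chain are N3 and C8, and these are the atoms that meet. Reactant and product are isomers: no atom is lost or gained, and no hydrogen moves.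

In the product, the new C8-N3 bond closes a five-membered imidazole ring, and the formal charges are gone. N1 bears no group; N3 and C5 each bear a methyl group, C7 its hydrogen, and C8 the phenyl group.

Barriers from the reactant at its lowest located minimum, in electronic energy, in the gas phase, on geometries optimised at B3LYP-D3(BJ)/def2-SVP.

At B3LYP-D3(BJ)/def2-SVP this step's barrier is 1.2 kcal/mol, at ωB97M-V/def2-TZVP 2.9 kcal/mol: a move by +1.7 kcal/mol.

In its class, 42 steps computed alike, the same change comes to -0.5 kcal/mol in the median and to between -0.9 kcal/mol and +1.0 kcal/mol in eight of ten: this step lies over the upper end of that span.

A small median move, -0.5 kcal/mol: what counts on a next step of this class computed alike is the allowance, 1.5 kcal/mol around the barrier at B3LYP-D3(BJ)/def2-SVP with the median added: it held in eight of ten or more of these steps.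

For this step the sum did not come within the allowance: 0.7 kcal/mol, 2.2 kcal/mol from its barrier at ωB97M-V/def2-TZVP; taken as it is, the barrier at B3LYP-D3(BJ)/def2-SVP misses that at ωB97M-V/def2-TZVP by 1.7 kcal/mol; this step is itself among the 42 steps counted.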